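`O=C(O)CCC(=O)[C:7](NC(=O)CCC(F)(F)F)=[CH2:4].C1CC[CH:2]CC1`

The bonds to account for are C4-C2 and C4-C7 in the reaction `O=C(O)CCC(=O)[C:7](NC(=O)CCC(F)(F)F)=[CH2:4].C1CC[CH:2]CC1>>O=C(O)CCC(=O)[C:7](NC(=O)CCC(F)(F)F)[CH2:4][CH:2]1CCCCC1`. C4-C2 is the new bond, joining the radical carbon C2 of the cyclohexyl radical to the methylene carbon C4 of the substrate. C4-C7 is the double bond of the substrate, and it becomes single in the product. As drawn, no bond breaks. The drawing shows an attack of a carbon radical on the methylene end of an alkene that bears a carbonyl group.

The cyclohexyl radical has a six-membered ring. Its reacting carbon, C2, carries one hydrogen. C4 carries two hydrogens and no other group. The substituents of the alkene stand on C7, which bears the nitrogen of an amide group and the carbon of a ketone carbonyl group. The amide chain carries a trifluoromethyl group at its far end, and the ketone chain a carboxylic acid group. In the product, the unpaired electron is drawn on C7.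

At the transition state, how far apart are C4 and C2, and how long is C4-C7? The optimised structure has C4-C2 at 2.52 Å in the transition structure and C4-C7 at 1.35 Å at the saddle point. For comparison, the computation gives a C4-C7 separation of 1.33 Å at the reactant end and C4-C7 at 1.49 Å at the path's end. The new bond appears as C4-C2 at 1.55 Å at the product end.

How high is the barrier, and what is the reaction energy? A neural network potential named OrbMol v2 supplied energies and structures. For the energies, the scale is gas-phase free energy (1 atm, 298 K, Grimme's treatment of low modes), from the complex of the two partners. The calculation gives this step a 2.7 kcal/mol barrier. The step closes with a -30.1 kcal/mol reaction energy between the two end minima. Only one starting conformer and arrangement of the partners was followed. The potential approximates ωB97M-V in def2-TZVPD.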